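Given the step `C[N+:2](=[CH2:3])[CH2-:1].CC(=O)N[CH:5]=[CH2:6]>>CC(=O)N[C@H:5]1[CH2:1][N:2](C)[CH2:3][CH2:6]1`, in which partner A is `[CH2:3]=[N+:2]([CH2-:1])C`, which bears C1, N2 and C3, and partner B is `[CH2:6]=[CH:5]NC(C)=O`, which bears C5 and C6, how high is the barrier and what does the transition state look like?

The forecaster reasoned that partner A would be a highly reactive dipole with no anion-stabilizing group at either end. As drawn, from left to right, this step is a 1,3-dipolar cycloaddition of an azomethine ylide to an alkene. Two bonds form, C1-C5 and C3-C6, and a five-membered ring closes around N2. C1 and C3 are the methylene ends of partner A, C6 is the terminal methylene of partner B, and C5 bears the acetamido group.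

The forecaster thought that partner A should meet even a modest dipolarophile with a low barrier. It reasoned that partner B would be electron-rich too, with the nitrogen lone pair pushing density toward C6. The forecaster judged that this mismatch would slow the reaction somewhat. The acetamido group should add a little hindrance at C5. The barrier would then sit somewhat above that of an activated alkene but should still be low. The forecaster assumed that the two ends of partner A were equivalent, so any asynchrony would come from partner B. C6 should carry the larger share of the nucleophilic character and should meet no substituent on approach. C3-C6 would be the shorter forming bond at the transition state, and C1-C5 would be the longer one. The forecaster concluded that so reactive a dipole and so exothermic a step should give an early transition state, with both forming bonds still long.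

Now the calculation. For the energies, unless something else is named, an energy here is an electronic energy at ωB97M-V/def2-TZVP on geometries from B3LYP-D3(BJ)/def2-SVP in the gas phase and a barrier is counted from the separated molecules. Over the whole step the calculation has a reaction energy that comes to -72.4 kcal/mol in electronic energy between the separate, relaxed molecules of the two sides at ωB97M-V/def2-TZVP//B3LYP-D3(BJ)/def2-SVP in the gas phase. The saddle point on the path has a single imaginary frequency of 316i cm-1. Two numbers describe the climb to it. The first is an 8.1 kcal/mol barrier in electronic energy above the complex of the two partners at ωB97M-V/def2-TZVP//B3LYP-D3(BJ)/def2-SVP in the gas phase. The second is a 1.4 kcal/mol barrier in electronic energy above the separated molecules at ωB97M-V/def2-TZVP//B3LYP-D3(BJ)/def2-SVP in the gas phase. The blind forecast of 12.0 kcal/mol for the barrier in electronic energy above the separated molecules at ωB97M-V/def2-TZVP//B3LYP-D3(BJ)/def2-SVP in the gas phase proved 10.6 kcal/mol too high.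

Distortion comes next: the electronic distortion energy of partner A at B3LYP-D3(BJ)/def2-SVP in the gas phase, 6.0 kcal/mol, and that of partner B, 5.2 kcal/mol, are about the same. Next stands an electronic interaction energy of -13.3 kcal/mol between the two distorted partners at the transition state at B3LYP-D3(BJ)/def2-SVP in the gas phase. On the orbitals, the gap from the HOMO of partner A to the LUMO of partner B at B3LYP-D3(BJ)/def2-SVP, 3.8 eV, is smaller than the gap from the HOMO of partner B to the LUMO of partner A at B3LYP-D3(BJ)/def2-SVP, 6.3 eV.

The optimised structure has C3-C6 measuring 2.35 Å at the transition state. The forecast of 2.20 Å for C3-C6 proved 0.15 Å too short, which counts as a hit. The other new bond appears as C1-C5 measuring 2.57 Å. The forecast of 2.35 Å for C1-C5 proved 0.22 Å too short. The closed ring has C3-C6 measuring 1.56 Å at the product end of the path and C1-C5 measuring 1.56 Å.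

For the electrons, charges are IAO charges and bond orders are Wiberg bond orders in the IAO basis, at B3LYP-D3(BJ)/def2-SVP. On charge, partner A has given up 0.11 e of charge at the transition state, and partner B has taken up 0.11 e of charge at the transition state. The new bonds stand as C3-C6 with a bond order of 0.30 at the transition state and C1-C5 with a bond order of 0.24. The old framework shows C3-N2 with a bond order of 1.33, C6-C5 with a bond order of 1.59 and N2-C1 with a bond order of 1.32. How far have the new bonds come? C3-C6 has made 30% of its change in bond order, and C1-C5 has made 25% of its change in bond order. The two forming bonds have made 27% of their change in bond order on average. The blind forecast that the transition state would be early holds: this is an early transition state.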